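Look at the two structures before anything else. In `[CH3:8][N:6]([CH3:5])CC=O` and in `CNC(=O)[N:6]([CH3:5])[CH3:8]` the nitrogen N6 carries two methyl groups, whose carbons are C5 and C8. What has to happen? C5-H5 breaks, C8-H8 breaks and H5-H8 forms, and these atoms close a ring of five with N6. What remains, as in `[CH2:8]=[N+:6]([CH2-:5])CC=O`, is drawn with a positive N6, a double bond to C8 and a negative C5. The one change sits on N6, the atom next to both carbons that give up a hydrogen. It is the 2-oxoethyl group in one member and the methylcarbamoyl group in the other. You can read the distance of the carbonyl off the drawings: a methylene lies between it and N6 in the 2-oxoethyl member, while in the methylcarbamoyl member it is bonded to N6 directly.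

What would you expect from that alone? The forecaster reasoned that everything should hang on how well N6 can carry the growing positive charge. It reasoned that the lone pair of the 2-oxoethyl member would be free to build the new double bond to C8. In the methylcarbamoyl member the forecaster thought the lone pair would already be shared with the neighbouring carbonyl, and that the growing positive charge beside that carbonyl should cost energy. The forecaster held that neither group could help the negative C5.

Now you need energies, and a convention for them: the level is ωB97M-V/def2-TZVP//B3LYP-D3(BJ)/def2-SVP in the gas phase and the energies are given in electronic energy, unless something else is named; a barrier is counted from the minimum at the reactant end of the path. How do the two climbs compare? The calculation finds that the barrier in electronic energy above the minimum at the reactant end of the path at ωB97M-V/def2-TZVP//B3LYP-D3(BJ)/def2-SVP in the gas phase of the methylcarbamoyl member lies 8.0 kcal/mol above that of the 2-oxoethyl member. On the order of the two: the blind forecast that the 2-oxoethyl member would have the lower barrier holds: the barrier in electronic energy above the minimum at the reactant end of the path at ωB97M-V/def2-TZVP//B3LYP-D3(BJ)/def2-SVP in the gas phase for the 2-oxoethyl member, 75.6 kcal/mol, is lower than that for the methylcarbamoyl member, 83.6 kcal/mol. On its size: the blind forecast of 7.0 kcal/mol for the gap by which the 2-oxoethyl member would lie below the other, both barriers taken in electronic energy above the minimum at the reactant end of the path at ωB97M-V/def2-TZVP//B3LYP-D3(BJ)/def2-SVP in the gas phase, came out 1.0 kcal/mol too small, which counts as a hit.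

Next, go to the transition states. One definition comes beforehand: by bond order is meant the Wiberg bond order in the IAO basis, by charge the IAO charge, at B3LYP-D3(BJ)/def2-SVP. Where on the path do they stand? By the calculation, the transition state is late in both members. Ask about the three bonds in turn, and the calculation says that at the transition state of the 2-oxoethyl member, H5-H8, C5-H5 and C8-H8 are about equally far along, and that at the transition state of the methylcarbamoyl member, H5-H8, C5-H5 and C8-H8 are about equally far along. How far have they come? According to the calculation, the mean share of their change in bond order that the three forming and breaking bonds have made at the transition state of the 2-oxoethyl member, 67%, is smaller than that at the transition state of the methylcarbamoyl member, 73%. For the charges, the calculation has C8 with a charge of -0.31 e at the transition state of the 2-oxoethyl member and C8 with a charge of -0.33 e at the transition state of the methylcarbamoyl member. For the rest of the reacting atoms, the calculation finds that the two members are about the same in the charge on C5, the charge on H5, the charge on H8 and the synchronicity, all at the transition state. And where does the step end? The calculation finds that the reaction energy in electronic energy between the minima at the two ends of the path at ωB97M-V/def2-TZVP//B3LYP-D3(BJ)/def2-SVP in the gas phase for the 2-oxoethyl member, 63.7 kcal/mol, is lower than that for the methylcarbamoyl member, 75.2 kcal/mol.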